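The bonds to be made and broken in this step carry their atom labels in the reaction as drawn: `c1ccc([C:5]#[N+:2][N-:4][C:7](c2ccco2)=[O:1])cc1>>c1ccc(-[c:5]2[o:1][c:7](-c3ccco3)[n:4][n:2]2)cc1`. As drawn, from left to right, this step is a ring closure of an N-acyl nitrile imine to a 1,3,4-oxadiazole. C5-O1 is the one new bond, and none of the drawn bonds breaks. The reactant is an open chain of five labelled atoms: O1 is doubly bonded to C7, C7 is singly bonded to N4, N4 is singly bonded to N2, and N2 is triply bonded to C5. Its formal charges stand on the two nitrogens, plus on N2 and minus on N4. C5 carries a phenyl group, and C7 carries a furan ring, attached through the ring carbon next to the furan oxygen. The two structures are isomers. The new bond joins O1 and C5, the two ends of that chain, and closes a five-membered ring. C7-O1 drops to a single bond. N4-C7 rises to a double bond. C5-N2, a triple bond in the reactant, is a double bond in the product as drawn. In the product, C5 is bonded to O1, N2 and the phenyl group, and C7 to O1, N4 and the furan ring. The product carries no formal charge. No structure was relaxed in a solvent model: each such model acts on the gas-phase geometries as they are; one level serves throughout, B3LYP-D3(BJ)/def2-SVP, and the energies are electronic; each barrier stands above the reactant at its lowest located minimum. The barrier of this step is 7.0 kcal/mol in the gas phase, 8.3 kcal/mol in a conductor-like polarizable continuum model of acetonitrile; the shift with the change of medium is +1.3 kcal/mol. Across the 134 steps counted in this class, this change of medium moves the barrier by +1.5 kcal/mol in the median; +0.6 kcal/mol to +1.9 kcal/mol covers eight of ten steps; this step is one of the counted; it lies within that span. When a further step of the class is taken up, the estimate of the barrier in the conductor-like model of acetonitrile is the value in the gas phase plus 1.5 kcal/mol, the margin being 0.9 kcal/mol, the farthest that the span runs from its median; that margin is on the change of medium alone; at 0.9 kcal/mol the margin is over half of the median's 1.5 kcal/mol: the rule says which way the barrier shifts rather than how far. Taking this step as the case, 7.0 kcal/mol plus 1.5 kcal/mol is 8.5 kcal/mol, while the conductor-like model of acetonitrile gives 8.3 kcal/mol, and that leaves 0.2 kcal/mol, inside the margin; the barrier in the gas phase, left as it is, lies 1.3 kcal/mol from the value computed in the conductor-like model of acetonitrile.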